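A: The step to work through is `O=[N+]([O-])c1ccc([C:2]2=[CH:1][C@H:4]3O[C@@H:5]2[CH:3]=[CH:9]3)cc1>>O=[N+]([O-])c1ccc(-[c:2]2[cH:1][cH:4]o[cH:5]2)cc1.[CH:9]#[CH:3]`. Two bonds have to break, C4-C9 and C5-C3, and none has to be made between atoms that start apart.

B: Then the rest is a matter of bond order?

A: Yes. C4-C1 rises to a double bond, and so does C2-C5. C3-C9 rises to a triple bond. C1-C2 drops to a single bond.

B: Walk me round the skeleton. What is joined to what in `O=[N+]([O-])c1ccc(C2=C[C@@H]3C=C[C@H]2O3)cc1`?

A: C4 and C5 are the two bridgeheads. Three bridges span them: the oxygen, the pair C1 and C2, and the pair C9 and C3. C4 is bonded to C1, C9 and the oxygen; C5 is bonded to C2, C3 and the oxygen. The para-nitrophenyl group stands on C2, and C1, C3 and C9 each carry one hydrogen.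

B: Which bridge leaves?

A: The one without the aryl group. C3 and C9 depart as ethyne, `C#C`, each with its hydrogen. The oxygen stays on C4 and C5, and the five-membered ring of C4, C1, C2, C5 and the oxygen stays closed and becomes the furan ring of `O=[N+]([O-])c1ccc(-[c:2]2[cH:1][cH:4]o[cH:5]2)cc1`. In that ring C2 holds the aryl group and has no bond to the oxygen.

B: Does the bookkeeping close?

A: It does. C4-C9 and C5-C3 are two single bonds, and two pi bonds appear in their place: one at C3-C9, and one in the five-membered ring, which holds two double bonds where it held one.

B: Are the two breaking bonds alike?

A: By constitution they differ. C5 stands next to C2, the carbon with the aryl group, and C4 stands next to C1. The nitro group and the aryl ring take no part in these bond changes and stay as drawn.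

B: How high is the saddle point for this change?

A: No structure was relaxed in a solvent: each number there rests on single points at the gas-phase geometries and is set against the gas phase; energies are electronic, at B3LYP-D3(BJ)/def2-SVP, the barrier counted from the minimum at the reactant end of the path; 0.5 kcal/mol or less counts as about the same. For the departure of C3 and C9 from the bicycle, the calculation finds a barrier of 36.7 kcal/mol in the gas phase.

B: In acetonitrile the conductor-like model raises the barrier by 0.1 kcal/mol and SMD raises it by 1.2 kcal/mol: the first counts as about the same as in the gas phase.

A: In toluene the conductor-like model leaves the barrier unchanged to the tenth of a kcal/mol and SMD raises it by 1.6 kcal/mol: the first counts as about the same as in the gas phase.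

B: In the conductor-like model the barrier comes out about the same in acetonitrile and in toluene: 0.1 kcal/mol apart.

A: Charges are IAO charges. The labelled atoms are the carbons C1, C2, C3, C4, C5 and C9 as drawn, and at them C4-C9 and C5-C3 break, C4-C1 and C2-C5 rise to double bonds, C3-C9 rises to a triple bond and C1-C2 drops to a single bond.

B: Signs aside, the labelled atoms bear 0.11 e more charge at the transition state than at the reactant end of the path. In every 100 steps computed alike whose labelled atoms bear over 0.10 e more charge, signs aside, at the transition state, acetonitrile in the conductor-like model lowers the barrier in 62, raises it in 17 and leaves it about the same in 21: this step belongs to the 21 with about the same barrier; in SMD acetonitrile raises this step's barrier.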